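`C[N-:8][N+:4]#[C:3]C(F)(F)F.C1CC1[C:9]#[CH:6]`

A methyl group on N8, a trifluoromethyl group on C3, a cyclopropyl group on C9 and a hydrogen on C6 are the substituents at the reacting atoms of the reaction `C[N-:8][N+:4]#[C:3]C(F)(F)F.C1CC1[C:9]#[CH:6]>>C[n:8]1[n:4][c:3](C(F)(F)F)[c:9](C2CC2)[cH:6]1`. As drawn, from left to right, this step is a 1,3-dipolar cycloaddition of a nitrile imine to an alkyne. The nitrile imine `C[N-:8][N+:4]#[C:3]C(F)(F)F` is a chain of N8, N4 and C3: N8 bears the formal negative charge and is singly bonded to N4, which bears the formal positive charge and is triple-bonded to C3. N4 carries no substituent. The alkyne `C1CC1[C:9]#[CH:6]` has its triple bond between C9 and C6, and C6 is its terminal carbon. Two bonds form: C3-C9 joins the carbon end of the nitrile imine to the substituted alkyne carbon, and N8-C6 joins the nitrogen end to the terminal alkyne carbon. The product `C[n:8]1[n:4][c:3](C(F)(F)F)[c:9](C2CC2)[cH:6]1` contains a new five-membered ring of N8, N4, C3, C9 and C6. It shows neither formal charges nor a triple bond at C3-N4 or C9-C6, and N8 now bears the methyl group and the new bond to C6. Gas phase, electronic energies, barriers from the complex of the two partners; the geometries come from B3LYP-D3(BJ)/def2-SVP. At B3LYP/def2-SVP this step's barrier is 12.9 kcal/mol, at B3LYP-D3(BJ)/def2-SVP 10.2 kcal/mol: a move by -2.7 kcal/mol. Eight of ten of the 121 steps of its class computed alike show a move between -2.8 kcal/mol and 0.0 kcal/mol, with a median of -1.9 kcal/mol: this step lies inside that span. For a next step computed alike expect the barrier at B3LYP-D3(BJ)/def2-SVP within 1.9 kcal/mol of its barrier at B3LYP/def2-SVP plus the class's median: in the class itself that held for eight of ten or more of the steps. With no median added, this step's two barriers, 12.9 kcal/mol and 10.2 kcal/mol, are 2.7 kcal/mol apart; once the median is added the distance is 0.8 kcal/mol (the sum: 11.0 kcal/mol): within the allowance. This step is itself among the 121 steps counted.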